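`C[CH2:1][OH:6].COC[C@H](C)[CH:4]=[O:2]>>C[CH:1]=[O:6].COC[C@H](C)[CH2:4][OH:2]`

`C[CH2:1][OH:6].COC(=O)C[C@H](C)[CH:4]=[O:2]>>C[CH:1]=[O:6].COC(=O)C[C@H](C)[CH2:4][OH:2]`

The two reactions shown share their class: either one, taken from left to right as drawn, is an uncatalysed transfer of two hydrogens from an alcohol to a carbonyl group.

The methoxymethyl member and the (methoxycarbonyl)methyl member both have ethanol on the left-hand side and acetaldehyde on the right-hand side. Beside ethanol, the left-hand side of each member holds an aldehyde whose carbonyl group consists of C4 and O2. Beside acetaldehyde, the right-hand side holds a primary alcohol with its hydroxyl group on C4. The bond changes are the same in both members. The right-hand side has the new bonds H1-C4 and H6-O2, and H1-C1 and O6-H6 are gone from it. C1-O6 rises to a double bond, and C4-O2 drops to a single bond. The one group that is changed is a substituent on the stereocentre, the carbon bonded to C4, which also bears a methyl group. That substituent is methoxymethyl in the methoxymethyl member and (methoxycarbonyl)methyl in the (methoxycarbonyl)methyl member. It sits further off than the atoms next to those whose bonds change: the stereocentre stands between the group and C4 on the left-hand side and on the right-hand side. On both sides the group belongs to the molecule that holds C4, apart from C1 and O6.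

The same structures, optimised at B3LYP-D3(BJ)/def2-SVP, are used for both kinds of energy, and the harmonic frequencies come from that level; one definition serves both members: right-hand side less left-hand side, taken between the separate, relaxed molecules of the two sides; two reaction energies within 1.0 kcal/mol of each other are too close to call; otherwise the more negative one is named as the lower; the four reaction energies are computed at B3LYP-D3(BJ)/def2-SVP for the gas phase; each free energy is that of ideal gases at 1 atm and 298.15 K. In electronic energy the methoxymethyl member shows a reaction energy of -4.4 kcal/mol, the (methoxycarbonyl)methyl member one of -3.4 kcal/mol, 1.0 kcal/mol from each other: no lower member is named. The methoxymethyl member's reaction energy in free energy amounts to -3.4 kcal/mol, the (methoxycarbonyl)methyl member's to -2.0 kcal/mol: a difference of 1.4 kcal/mol, and the methoxymethyl member lies lower. On paper, the (methoxycarbonyl)methyl member's reaction forwards and the methoxymethyl member's backwards add up to an exchange, whose energy is the (methoxycarbonyl)methyl member's reaction energy less the methoxymethyl member's. On going from electronic energy to free energy the reaction energy of the methoxymethyl member shifts by +1.0 kcal/mol, the one of the (methoxycarbonyl)methyl member by +1.4 kcal/mol: the difference goes from +1.0 kcal/mol to +1.4 kcal/mol, a change of 0.4 kcal/mol. The count for this class covers 242 pairs built from 215 reactions: one reaction energy shifts by 0.9 kcal/mol and a pair's difference by 0.4 kcal/mol (median sizes); in eight pairs out of ten the difference changes by 0.9 kcal/mol at most; a lower member is named in electronic energy in 153 pairs; in free energy that member stays lower in 142, gives way in none, and the call is too close in 11; this pair was itself counted. Looking ahead to the next pair of this class, take the difference as it stands in electronic energy and use that value in free energy: eight pairs out of ten stay within 0.9 kcal/mol; the lower member stays the lower in 142 of 153 pairs that can be ranked; one reaction energy alone shifts by 0.9 kcal/mol in the median, at least double the 0.4 kcal/mol of a difference; whether the harmonic treatment is right in itself, these counts do not say. The rule, applied to this pair, misses by 0.4 kcal/mol, within the 0.9 kcal/mol allowed; and a ranking is possible in free energy (the methoxymethyl member lower) but not in electronic energy.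

How often such an estimate holds was counted on some computed cases of the class; for further cases it may hold less often.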